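Which bonds are made and broken in the step `CC[S:4][O:8][CH2:2][C:3]#[C:6]C(OC)OC>>CC[S@@:4](=[O:8])[C:6](C(OC)OC)=[C:3]=[CH2:2]`, what sits at the reacting atoms, and how does this step stand within its class?

The step drawn here, read from left to right, is a [2,3]-sigmatropic rearrangement of a propargylic sulfenate to an allenyl sulfoxide.

C6-S4 has to be made and C2-O8 has to be broken. The reactant is an open chain. An ethyl group sits on S4, S4 is singly bonded to O8, O8 is singly bonded to the methylene carbon C2, C2 is singly bonded to C3, and C3 is triply bonded to C6. C6 carries a dimethoxymethyl group, a carbon with one hydrogen and two methoxy groups. On the product side, C3-C2 rises to a double bond, and C6-C3 is a double bond where the reactant has a triple one. This gives an allene chain of C2, C3 and C6, with C3 in the middle and C2 as a terminal methylene carbon. O8-S4 rises to a double bond, and S4 is the one neighbour of O8. In the product, S4 bears the ethyl group, O8 and C6, and the drawing gives this sulfur a defined configuration.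

The comparison is of electronic energies in the gas phase; each reaction energy is taken between the reactant and the product, each at its lowest located minimum; one set of geometries, optimised at B3LYP-D3(BJ)/def2-SVP, serves both levels. From M06-2X/def2-TZVP to ωB97M-V/def2-TZVP this step's reaction energy goes from -1.6 kcal/mol to -4.3 kcal/mol: a shift of -2.7 kcal/mol. In this class, with 138 steps counted, the median shift is -2.6 kcal/mol and eight of ten fall between -3.4 kcal/mol and -1.9 kcal/mol; this step is not among those counted; it lies inside that span. With a further step of this class in hand, its reaction energy at M06-2X/def2-TZVP less 2.6 kcal/mol stands for the one at ωB97M-V/def2-TZVP, with a margin of 0.8 kcal/mol (how far that span reaches from its median); such a margin covers the move from one level to the other and says nothing of the error left at the second. On this step: -1.6 kcal/mol less 2.6 kcal/mol gives -4.2 kcal/mol; the calculation at ωB97M-V/def2-TZVP has -4.3 kcal/mol, a gap of 0.1 kcal/mol, inside the margin; without the median shift the two values lie 2.7 kcal/mol apart.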